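The reaction as drawn is `C[S:5]C.CC(C)[C:1](=[O:2])[O:9][OH:8]>>C[S:5](C)=[O:8].CC(C)[C:1]([OH:2])=[O:9]`: S5-O8 and H8-O2 have to be made, and O8-H8 and O8-O9 have to be broken. Dimethyl sulfide carries S5 between two methyl groups. The partner is a peroxy acid: C1 bears an isopropyl group, a double bond to O2 and a single bond to O9, and the chain continues from O9 through O8 to H8.

What happens at O8? In the peroxy acid this atom has two bonds, one to O9 and one to H8, and both are lost. In the product it stands on sulfur alone, drawn with a double bond to S5, so every bond at this atom changes in this step. Where does H8 go? It ends on O2, the carbonyl oxygen of the peroxy acid, so the hydrogen stays on the fragment that keeps C1. Between O8 and O2 lie O9 and C1 as drawn.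

That leaves the two oxygens on C1. O9 begins with single bonds to C1 and O8 and ends bonded to C1 alone, and O9-C1 rises to a double bond. O2 begins doubly bonded to C1 and ends with single bonds to C1 and H8, and C1-O2 drops to a single bond. The two oxygens thus exchange their roles: the carbonyl oxygen of the peroxy acid becomes the hydroxyl oxygen of the carboxylic acid, and the oxygen of the peroxide link becomes the new carbonyl oxygen. C1 keeps its three neighbours throughout, while S5 goes from two neighbours to three. All of these changes belong to one reaction step. How high is the barrier to it?

Each number in a solvent rests on single points at the gas-phase geometries, in electronic energy at B3LYP-D3(BJ)/def2-SVP, and is set against the gas phase; the barrier is counted from the complex of the two partners; up to 0.5 kcal/mol counts as about the same. The calculation arrives at a barrier of 13.2 kcal/mol in the gas phase. The isopropyl group on C1 and the two methyl groups on S5 stand outside the list of changing bonds. With the conductor-like model, acetonitrile lowers the barrier by 5.4 kcal/mol; toluene lowers it by 2.8 kcal/mol. With SMD, acetonitrile lowers the barrier by 3.6 kcal/mol; toluene lowers it by 1.7 kcal/mol. For acetonitrile SMD leaves the barrier 1.8 kcal/mol above the conductor-like model's, the larger of the two gaps between the models. The charges are IAO charges. The named atoms are S5 of the sulfide and C1, O2, O9, O8 and H8 of the peroxy acid, and the bonds that change at them are S5-O8, H8-O2, O8-H8, O8-O9, O9-C1 and C1-O2. At the transition state the named atoms bear 0.72 e more charge, signs aside, than at the reactant end of the path. Of every 100 steps computed alike whose named atoms bear over 0.10 e more charge, signs aside, at the transition state, acetonitrile in the conductor-like model lowers the barrier in 62, leaves it about the same in 21 and raises it in 17: this step is one of the 62 with the lower barrier; in SMD acetonitrile lowers this step's barrier.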